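`CC(C)(C)[C:1]([CH:6]=[CH2:8])=[CH2:9].C[C:3]#[C:7]C#N`

The single change between the two dienes is the group on C1: tert-butyl in `C=CC(=C)C(C)(C)C` and fluoro in `C=CC(=C)F`. Each diene meets the same alkyne, `CC#CC#N`, as drawn for the tert-butyl member in `CC(C)(C)[C:1]([CH:6]=[CH2:8])=[CH2:9].C[C:3]#[C:7]C#N>>CC(C)(C)[C:1]1=[CH:6][CH2:8][C:3](C)=[C:7](C#N)[CH2:9]1` and for the fluoro member in `F[C:1]([CH:6]=[CH2:8])=[CH2:9].C[C:3]#[C:7]C#N>>C[C:3]1=[C:7](C#N)[CH2:9][C:1](F)=[CH:6][CH2:8]1`. Two bonds form, C8-C3 and C9-C7, and a ring of six atoms closes. C8-C6 and C1-C9 drop to single bonds, C3-C7 drops from a triple to a double bond, and C6-C1 rises to a double bond. C1 forms neither new bond: it stands next to C9, one end of the diene, and two bonds from C8, the other end. How high is the barrier with each group on C1? How long is C9-C7, the new bond beside the group, in each member, and how long is C8-C3? Where does each reaction end?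

Unless something else is named, barriers are counted from the separated molecules and given in electronic energy, in the gas phase, at ωB97M-V/def2-TZVP//B3LYP-D3(BJ)/def2-SVP. From the tert-butyl member to the fluoro member the barrier in electronic energy above the separated molecules at ωB97M-V/def2-TZVP//B3LYP-D3(BJ)/def2-SVP in the gas phase goes up by 4.9 kcal/mol, from 19.7 kcal/mol to 24.6 kcal/mol.

Now the saddle points. The group stands beside C9. The bond to ask about now is C9-C7. The optimised structures have C9-C7 at 2.39 Å at the transition state of the tert-butyl member and C9-C7 at 2.42 Å at the transition state of the fluoro member. The other new bond is C8-C3. Bond orders are Wiberg bond orders in the IAO basis, at B3LYP-D3(BJ)/def2-SVP. For C8-C3 and for how far the forming bonds have come, the two members are about the same in the C8-C3 distance, the mean share of their change in bond order that the two forming bonds have made and the synchronicity, all at the transition state. Set side by side within each structure, C8-C3 at the transition state of the tert-butyl member, 2.20 Å, is shorter than C9-C7, 2.39 Å, and C9-C7 at the transition state of the fluoro member, 2.42 Å, is longer than C8-C3, 2.19 Å. As for the place of the saddle point on the path, the transition state is early in both members. The step ends at the ring products `CC1=C(C#N)CC(C(C)(C)C)=CC1` and `CC1=C(C#N)CC(F)=CC1`, where the reaction energy in electronic energy between the separate, relaxed molecules of the two sides at ωB97M-V/def2-TZVP//B3LYP-D3(BJ)/def2-SVP in the gas phase for the tert-butyl member, -67.1 kcal/mol, is lower than that for the fluoro member, -63.9 kcal/mol. Finally, for the barriers of the two members, the barrier in electronic energy above the separated molecules at B3LYP-D3(BJ)/def2-SVP in the gas phase for the tert-butyl member, 13.6 kcal/mol, is lower than that for the fluoro member, 19.4 kcal/mol.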